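`Br[C:7]([CH:3]=[CH2:6])=[CH2:1].CN(C)C(=O)C[CH:4]=[O:2]`

What is the barrier of the step below, and what value does it take in each kind of energy?

C7 bears the bromine and stands between C1 and C3. C1 and C6 are the two methylene ends of the diene, C1 on C7 and C6 on C3. C4 is the aldehyde carbon, double-bonded to O2, and a methylene group links it to the dimethylamide group. The step as drawn is `Br[C:7]([CH:3]=[CH2:6])=[CH2:1].CN(C)C(=O)C[CH:4]=[O:2]>>CN(C)C(=O)C[C@H:4]1[CH2:1][C:7](Br)=[CH:3][CH2:6][O:2]1`.

As drawn, from left to right, this step is a hetero-Diels-Alder reaction of a diene with a heterodienophile.

C1-C4 and C6-O2 form, so a ring of six atoms closes. C7-C3 rises to a double bond. C1-C7 and C3-C6 each drop to a single bond, and C4-O2 drops to a single bond. The transition state is exo.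

The forecaster reasoned that the carbonyl group would be a poor partner without an acid to activate it. It argued that the carbonyl pi bond would be hard to give up because it is strong. The forecaster judged that the remote amide would do too little to activate the carbonyl. It thought the bromine on C7 would do little to help. One would therefore expect a barrier raised relative to an all-carbon partner. For the reaction energy, the forecaster reasoned that two new sigma bonds would replace two pi bonds. The forecaster expected less driving force than in an all-carbon case because the carbonyl pi bond lost is strong.

How high is the barrier? Unless something else is named, an energy here is an electronic energy at ωB97M-V/def2-TZVP on geometries from B3LYP-D3(BJ)/def2-SVP in the gas phase and a barrier is counted from the separated molecules. The bare electronic energy comes to a barrier of 21.9 kcal/mol in electronic energy above the separated molecules at ωB97M-V/def2-TZVP//B3LYP-D3(BJ)/def2-SVP in the gas phase.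

The blind forecast of 29.0 kcal/mol for the barrier in electronic energy above the separated molecules at ωB97M-V/def2-TZVP//B3LYP-D3(BJ)/def2-SVP in the gas phase was 7.1 kcal/mol too high.

Going through the kinds of energy, the first stop is a barrier of 24.0 kcal/mol in electronic energy with zero-point energy above the separated molecules at ωB97M-V/def2-TZVP//B3LYP-D3(BJ)/def2-SVP in the gas phase. Thermal terms then bring a barrier of 23.1 kcal/mol in enthalpy above the separated molecules at ωB97M-V/def2-TZVP//B3LYP-D3(BJ)/def2-SVP in the gas phase.

The free energy of activation is the free-energy difference between the saddle point and the separated reactants at a chosen temperature and standard state, the quantity from which a rate constant is obtained.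

The harmonic treatment yields a barrier of 37.7 kcal/mol in free energy (harmonic, 1 atm) above the separated molecules at ωB97M-V/def2-TZVP//B3LYP-D3(BJ)/def2-SVP in the gas phase. Moving the standard state brings a barrier of 35.8 kcal/mol in free energy (harmonic, 1 M) above the separated molecules at ωB97M-V/def2-TZVP//B3LYP-D3(BJ)/def2-SVP in the gas phase. Turning to the low modes, the calculation reaches a barrier of 38.5 kcal/mol in free energy (low modes after Grimme, 1 atm) above the separated molecules at ωB97M-V/def2-TZVP//B3LYP-D3(BJ)/def2-SVP in the gas phase. The remaining standard state gives a barrier of 36.7 kcal/mol in free energy (low modes after Grimme, 1 M) above the separated molecules at ωB97M-V/def2-TZVP//B3LYP-D3(BJ)/def2-SVP in the gas phase.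

Where does the step lead? The path ends show a -19.4 kcal/mol reaction energy in electronic energy between the minima at the two ends of the path at B3LYP-D3(BJ)/def2-SVP in the gas phase. The same ends also show a -20.7 kcal/mol reaction energy in electronic energy between the minima at the two ends of the path at ωB97M-V/def2-TZVP//B3LYP-D3(BJ)/def2-SVP in the gas phase. The two sides come to a -30.2 kcal/mol reaction energy in electronic energy between the separate, relaxed molecules of the two sides at ωB97M-V/def2-TZVP//B3LYP-D3(BJ)/def2-SVP in the gas phase.

The blind forecast of -16.0 kcal/mol for the reaction energy in electronic energy between the separate, relaxed molecules of the two sides at ωB97M-V/def2-TZVP//B3LYP-D3(BJ)/def2-SVP in the gas phase was 14.2 kcal/mol too high.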